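The forecaster could see the two drawn structures, the bonds that change, and the kind of calculation that was to be done. It could see no energy, no length and no bond order. The open chain is `O/[N:5]=[N:4]/[CH:3]=[CH2:6]`, and the ring is `O[N:5]1[N:4]=[CH:3][CH2:6]1`.

What has to happen can be read from the drawings. N5 carries the hydroxyl group and C6 is the methylene end of the chain. The bond C6-N5 forms, and with it a ring of four atoms is drawn in the product. C3-C6 drops to a single bond, C3-N4 rises to a double bond, and N5-N4 drops to a single bond.

How high would the barrier be? The forecaster reasoned that closing so small a ring should be costly. It thought that the single bond between two nitrogen atoms would weaken the ring further, since their lone pairs would be pushed close to one another. The hydroxyl group was expected to give no help, and the methylene end was thought to be an ordinary alkene carbon. A costly climb was therefore expected.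

How long would the new bond be at the saddle point? The forecaster reasoned that it should lie about midway between the open separation and the ring bond. It also argued that a bond from carbon to nitrogen should be somewhat shorter than one between two carbons.

Where on the path would the saddle point lie? The forecaster reasoned that the changes in bond order should be shared over the whole chain, so that a central transition state was expected.

Now the calculation, beginning with geometry. The optimised saddle point, where the reacting atoms make a ring of four atoms, has a single imaginary frequency of 526i cm-1 and a C6-N5 distance of 1.95 Å at the transition state. On this length, the forecast of 2.05 Å for C6-N5 is 0.10 Å longer than the calculated value and counts as a hit. The closed ring shows a C6-N5 distance of 1.50 Å at the product end of the path.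

The energies need a convention: the level is ωB97M-V/def2-TZVP//B3LYP-D3(BJ)/def2-SVP in the gas phase and the energies are given in electronic energy, unless something else is named; a barrier is counted from the minimum at the reactant end of the path. The climb from the open chain comes out as a barrier of 39.9 kcal/mol in electronic energy above the minimum at the reactant end of the path at ωB97M-V/def2-TZVP//B3LYP-D3(BJ)/def2-SVP in the gas phase. The blind forecast of 44.0 kcal/mol for the barrier in electronic energy above the minimum at the reactant end of the path at ωB97M-V/def2-TZVP//B3LYP-D3(BJ)/def2-SVP in the gas phase lies 4.1 kcal/mol over the calculated value.

There remains the place of the saddle point on the path. For what comes next, charges are IAO charges and bond orders are Wiberg bond orders in the IAO basis, at B3LYP-D3(BJ)/def2-SVP. Along the chain the calculation finds C6-N5 with a bond order of 0.61 at the transition state, C3-C6 with a bond order of 1.28 and C3-N4 with a bond order of 1.58. The bond between the nitrogen atoms appears as N5-N4 with a bond order of 1.30. For the new bond, C6-N5 has made 60% of its change in bond order. As to position, the blind forecast that the transition state would be central does not hold: the saddle point is late.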